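The question is which bonds between the labelled atoms change in `Cl[C:8]#[N+:7][O-:5].CC[C:1]#[C:6]C(=O)OC>>CC[c:1]1[o:5][n:7][c:8](Cl)[c:6]1C(=O)OC`, and what barrier the calculation gives for this step. The step drawn here, read from left to right, is a 1,3-dipolar cycloaddition of a nitrile oxide to an alkyne. The bonds to be made are C8-C6 and O5-C1, and each joins an end of the three-atom chain of the nitrile oxide to one carbon of the alkyne. The nitrile oxide, `[O-:5][N+:7]#[C:8]Cl`, has the chain O5, N7, C8, with a formal negative charge on O5, a formal positive charge on N7, a triple bond C8-N7 and a chlorine on C8. The alkyne, `CC[C:1]#[C:6]C(=O)OC`, has the triple bond C6-C1, with an ethyl group on C1 and a methyl ester group on C6. The ester-bearing carbon C6 is the one that bonds to C8, and the ethyl-bearing carbon C1 is the one that bonds to O5. In the product, `CC[c:1]1[o:5][n:7][c:8](Cl)[c:6]1C(=O)OC`, an isoxazole, the atoms O5, N7, C8, C6 and C1 make up a five-membered ring, and the formal charges on O5 and N7 are gone. C8-N7 and C6-C1 are no longer triple there: each is drawn as a bond of that ring. Each barrier stands above the separated molecules; barriers are told in electronic energy, at B3LYP-D3(BJ)/def2-SVP; the geometries are those optimised in the gas phase, and a solvent model enters by single-point energies on them. This step has a barrier of 4.4 kcal/mol in the gas phase and one of 7.0 kcal/mol in a conductor-like polarizable continuum model of acetonitrile, and the shift is +2.6 kcal/mol. Among the steps counted for the class, 285 in all, the same change of medium shifts the barrier by +2.0 kcal/mol in the median, and by +1.1 kcal/mol to +2.9 kcal/mol in eight of ten; this step is one of the counted; it lies within that span. As for a further step of this class, add 2.0 kcal/mol to the value in the gas phase, and the result estimates that step's barrier in the conductor-like model of acetonitrile, plus or minus 0.9 kcal/mol (so far does the span reach from its median); the margin is on the shift alone, not on how true the continuum model is. With this step's own numbers the rule reads 4.4 kcal/mol plus 2.0 kcal/mol, or 6.4 kcal/mol; computed in the conductor-like model of acetonitrile, the barrier is 7.0 kcal/mol; the two lie 0.6 kcal/mol apart, inside the margin; without the 2.0 kcal/mol of the rule the gap is 2.6 kcal/mol.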